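Let us start at the reactant end of the path, with every bond still as drawn. The molecule is `N#C[C:6]#[C:3][C:8](N)=[O:4]`. Read it from the left: a cyano group sits on C6, C6 is triply bonded to C3, and C3 carries the amide carbon C8, which holds an amino group and the doubly bonded oxygen O4. Now look at the product, `N#C[C:6](=[O:4])[C:3]#[C:8]N`. Where has the oxygen gone? It sits on C6, which is now a carbonyl carbon between the cyano group and C3, and the triple bond stands between C3 and C8, with the amino group at its end.

So you can write down the changes from the drawings alone. O4-C6 forms. C8-O4 breaks. The triple bond moves over by one position along the chain. Which atoms take part? O4, C8, C3 and C6, and at the transition state these reacting atoms form a ring of four atoms.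

That leaves you with questions. How long are the two carbon-oxygen contacts in the middle of the change? Where on the path does the transition state lie? How high is the barrier? And does the path hold a minimum somewhere between its ends?

Two conventions come in here, and then you can walk. On the bonding side, charges are IAO charges and bond orders are Wiberg bond orders in the IAO basis. On the energy side, unless something else is named, an energy here is an electronic energy at B3LYP-D3(BJ)/def2-SVP in the gas phase, and a barrier is counted from the minimum at the reactant end of the path.

Look at the oxygen in the four-membered arrangement, with one contact to C8 and one to C6. In the calculation, 49% into the stretch of the path in which the bonds change, the electronic energy at B3LYP-D3(BJ)/def2-SVP in the gas phase stands at 74.5 kcal/mol above the minimum at the reactant end of the path; O4-C6 is 1.50 Å long (bond order 0.79), C8-O4 is 1.37 Å long (1.07). Keep your eye on both contacts of O4 at once; you have their lengths and bond orders side by side there.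

How does each of these two bonds get on along the stretch? For the new one, O4-C6 is half changed at 59% of the stretch of the path in which the bonds change, and for the old one, C8-O4 is half changed at 59% of that stretch.

Where is the top of the path? The computed path says that the transition state lies at 76% of that stretch, and judged by how far the bond changes have come, the transition state is late. What about its shape? Here the path runs in two stages through a single transition state, with no minimum between them.

How high is that top? The path's own level gives an 88.5 kcal/mol barrier in electronic energy above the minimum at the reactant end of the path at B3LYP-D3(BJ)/def2-SVP in the gas phase. A single-point energy on the same geometries yields an 82.1 kcal/mol barrier in electronic energy above the minimum at the reactant end of the path at ωB97M-V/def2-TZVP//B3LYP-D3(BJ)/def2-SVP in the gas phase.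

Now go on past the top toward the product end and look once again at O4, at its distance to the amide carbon and at its bond to C6. Close to the end of the stretch, 96% into the stretch of the path in which the bonds change, the electronic energy at B3LYP-D3(BJ)/def2-SVP in the gas phase stands at 74.6 kcal/mol above the minimum at the reactant end of the path; O4-C6 is 1.26 Å long (bond order 1.59), C8-O4 is 2.04 Å long (0.17).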